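Which bonds have to be made and broken in `C=CC[N+:2](=[CH2:6])[O-:9].C[C:8](C)=[CH2:7]>>C=CC[N:2]1[CH2:6][C:8](C)(C)[CH2:7][O:9]1`?

Two bonds have to be made, C6-C8 and O9-C7. No atom pair comes apart. C6-N2 and C8-C7 each drop to a single bond. As drawn, from left to right, this step is a 1,3-dipolar cycloaddition of a nitrone to an alkene. The nitrone is `C=CC[N+:2](=[CH2:6])[O-:9]`: N2 carries the formal positive charge and O9 the formal negative charge, and N2 is double-bonded to the methylene carbon C6 and bears an allyl group. The alkene is `[CH2:7]=[C:8](C)C`, with C7 as its methylene end and C8 as the carbon bearing two methyl groups. The oxygen of the nitrone joins the methylene end of the alkene, and the methylene carbon of the nitrone joins the carbon with the two methyl groups. The product is `C=CC[N:2]1[CH2:6][C:8](C)(C)[CH2:7][O:9]1`, a neutral five-membered ring that runs N2, C6, C8, C7, O9 and closes back on N2.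

Barriers are heights above the separated molecules; barriers are told in electronic energy, at B3LYP-D3(BJ)/def2-SVP; no structure was relaxed in a solvent model: each such model acts on the gas-phase geometries as they are. This step's barrier stands at 11.4 kcal/mol in the gas phase and at 14.1 kcal/mol in a conductor-like polarizable continuum model of acetonitrile: a change of +2.7 kcal/mol. Looking at all 489 counted steps of this class, the shifts centre on a median of +3.0 kcal/mol, with eight of ten inside +1.6 kcal/mol to +4.4 kcal/mol; this step is one of the counted; it lies within that span. Where a further step of this class comes in, the class's rule gives that step's barrier in the conductor-like model of acetonitrile as the one in the gas phase plus 3.0 kcal/mol, plus or minus 1.4 kcal/mol, the span's greatest distance from the median; the margin tells how well the one medium's barrier can stand in for the other's, nothing on the continuum model's accuracy. Carried out on this step, the rule gives 11.4 kcal/mol plus 3.0 kcal/mol, that is 14.4 kcal/mol; computed in the conductor-like model of acetonitrile, the barrier is 14.1 kcal/mol, so that 0.3 kcal/mol lies between the two, inside the margin; with nothing added the gap would be 2.7 kcal/mol.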